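In `C[C:4]#[N+:6][CH2-:5].FC(F)[C:3](C1CC1)=[O:9]>>C[C:4]1=[N:6][CH2:5][O:9][C@:3]1(C(F)F)C1CC1` the bonds to make are C4-C3 and C5-O9, and C3-O9 drops to a single bond. The step drawn here, read from left to right, is a 1,3-dipolar cycloaddition of a nitrile ylide to a carbonyl group. The left side holds two molecules. The nitrile ylide `[CH2-:5][N+:6]#[C:4]C` is a short chain of C4, N6 and C5: C4 is triple-bonded to N6 and carries a methyl group, N6 bears a formal positive charge, and C5 is a methylene end with a formal negative charge. The carbonyl partner `[O:9]=[C:3](C(F)F)C1CC1` is a ketone: C3 is double-bonded to O9 and carries a cyclopropyl ring and a difluoromethyl group, whose two fluorines stand on the carbon attached to C3. The right side is one molecule, `C[C:4]1=[N:6][CH2:5][O:9][C@:3]1(C(F)F)C1CC1`, with a five-membered ring that runs C3, C4, N6, C5, O9 and back to C3. It carries no formal charges. No bond is lost outright on the way across. The carbon-nitrogen triple bond of the ylide appears in the product as a ring double bond between C4 and N6. C3 ends up with four different groups on it, and the product is drawn as one configuration at that stereocentre.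

The energies are electronic, in the gas phase; one set of geometries, optimised at B3LYP-D3(BJ)/def2-SVP, serves both levels; each reaction energy is taken between the separate, relaxed molecules of the two sides. This step's reaction energy is -50.5 kcal/mol at B3LYP/def2-SVP and -58.6 kcal/mol at B3LYP-D3(BJ)/def2-SVP: a shift of -8.1 kcal/mol. In this class, with 51 steps counted, shifts run from -8.4 kcal/mol to -4.8 kcal/mol in eight cases of ten, with a median of -7.0 kcal/mol; this step, one of those counted, lies inside that span. Given a further step of the class, the estimate of the reaction energy at B3LYP-D3(BJ)/def2-SVP is the value at B3LYP/def2-SVP less 7.0 kcal/mol; 2.2 kcal/mol is the margin (how far that span reaches from its median); the margin is on the shift between the two levels alone, not on how accurate either level is. Worked on this step, -50.5 kcal/mol less 7.0 kcal/mol makes -57.5 kcal/mol; the calculation at B3LYP-D3(BJ)/def2-SVP has -58.6 kcal/mol, a gap of 1.1 kcal/mol, inside the margin.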